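How high is the barrier of this step, and which of the numbers quoted for one saddle point is "the barrier"?

Start with what the drawing shows. In `C/[N:3]=[C:7](\C)[O:1][c:4]1ccc(C(F)F)cc1`, C4 of the benzene ring is bonded to O1, and O1 sits on C7. C7 also carries a methyl group and is double-bonded to N3, which carries a methyl group of its own. The difluoromethyl group stands on the ring para to C4.

The step as drawn is `C/[N:3]=[C:7](\C)[O:1][c:4]1ccc(C(F)F)cc1>>C[N:3]([C:7](C)=[O:1])[c:4]1ccc(C(F)F)cc1`.

Reading across the arrow, C4-N3 forms and C4-O1 breaks. O1-C7 rises to a double bond, and C7-N3 drops to a single bond.

The step drawn here, read from left to right, is a Chapman rearrangement.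

The forecaster pictured N3 attacking C4 while C4 turns tetrahedral. It reasoned that reaching C4 across so short a span would be costly. The forecaster thought that losing the ring's stabilization at C4 would cost energy as well. The forecaster thought the difluoromethyl group would help carry negative charge in the ring; it judged that this help would stay limited. For the overall change, the forecaster reasoned that the product's carbonyl, conjugated with nitrogen, would be more stable than the reactant's carbon-oxygen single bond and carbon-nitrogen double bond. It expected the aryl group on N3 to add further conjugation. The forecaster concluded that the step should release energy.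

Now for the numbers. For everything that comes next, barriers are counted from the reactant at its lowest located minimum; unless something else is named they are given in electronic energy, in the gas phase, at ωB97M-V/def2-TZVP//B3LYP-D3(BJ)/def2-SVP. The calculation finds a 38.6 kcal/mol barrier in electronic energy above the reactant at its lowest located minimum at ωB97M-V/def2-TZVP//B3LYP-D3(BJ)/def2-SVP in the gas phase.

The blind forecast of 38.0 kcal/mol for the barrier in electronic energy above the reactant at its lowest located minimum at ωB97M-V/def2-TZVP//B3LYP-D3(BJ)/def2-SVP in the gas phase lies 0.6 kcal/mol under the calculated value and counts as a hit.

That is the first answer to your question, and the others come one kind of energy at a time. Zero-point energy is the vibrational energy a molecule keeps even in its lowest vibrational state. With that term counted, the saddle point stands at a 37.1 kcal/mol barrier in electronic energy with zero-point energy above the reactant at its lowest located minimum at ωB97M-V/def2-TZVP//B3LYP-D3(BJ)/def2-SVP in the gas phase.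

Enthalpy comes next, with a 37.0 kcal/mol barrier in enthalpy above the reactant at its lowest located minimum at ωB97M-V/def2-TZVP//B3LYP-D3(BJ)/def2-SVP in the gas phase.

Free energy then gives a 37.8 kcal/mol barrier in free energy (harmonic, 1 atm) above the reactant at its lowest located minimum at ωB97M-V/def2-TZVP//B3LYP-D3(BJ)/def2-SVP in the gas phase. On the smaller basis, going from electronic energy to free energy (harmonic, 1 atm) at B3LYP-D3(BJ)/def2-SVP in the gas phase moves the barrier, counted from the reactant at its lowest located minimum, by 0.8 kcal/mol, which counts as about the same.

Treating the low modes separately yields a 37.4 kcal/mol barrier in free energy (low modes after Grimme, 1 atm) above the reactant at its lowest located minimum at ωB97M-V/def2-TZVP//B3LYP-D3(BJ)/def2-SVP in the gas phase.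

Changing the standard state brings a 37.8 kcal/mol barrier in free energy (harmonic, 1 M) above the reactant at its lowest located minimum at ωB97M-V/def2-TZVP//B3LYP-D3(BJ)/def2-SVP in the gas phase. Its counterpart is a 37.4 kcal/mol barrier in free energy (low modes after Grimme, 1 M) above the reactant at its lowest located minimum at ωB97M-V/def2-TZVP//B3LYP-D3(BJ)/def2-SVP in the gas phase.

Where does the count start? The minimum at the reactant end of the path is a starting point of its own, and from there the calculation has a 38.6 kcal/mol barrier in electronic energy above the minimum at the reactant end of the path at ωB97M-V/def2-TZVP//B3LYP-D3(BJ)/def2-SVP in the gas phase.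

Finally, where does the step lead?

The path ends with a reaction energy in electronic energy between the minima at the two ends of the path at ωB97M-V/def2-TZVP//B3LYP-D3(BJ)/def2-SVP in the gas phase that comes to -17.6 kcal/mol.

Next stands a reaction energy in electronic energy between the minima at the two ends of the path at B3LYP-D3(BJ)/def2-SVP in the gas phase that comes to -18.8 kcal/mol.

Then comes a reaction energy in electronic energy between the separate, relaxed molecules of the two sides at ωB97M-V/def2-TZVP//B3LYP-D3(BJ)/def2-SVP in the gas phase that comes to -19.2 kcal/mol.

The blind forecast of -18.0 kcal/mol for the reaction energy in electronic energy between the separate, relaxed molecules of the two sides at ωB97M-V/def2-TZVP//B3LYP-D3(BJ)/def2-SVP in the gas phase lies 1.2 kcal/mol over the calculated value and counts as a hit.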